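In `COc1ccc([C:3]#[N+:1][CH2-:8])cc1.FC(F)(F)[C:7]#[N:6]>>COc1ccc([C:3]2=[N:1][CH2:8][N:6]=[C:7]2C(F)(F)F)cc1` two bonds have to be made, C3-C7 and C8-N6, and none has to be broken outright. C7-N6 is a triple bond as drawn in the nitrile on the left and a double bond in the ring on the right. C8-N1 is drawn as a single bond on both sides, so the drawing alone says nothing about it. As drawn, from left to right, this step is a 1,3-dipolar cycloaddition of a nitrile ylide to a nitrile.

Note to self: go through the atoms one at a time. The aryl-bearing molecule has a chain of three reacting atoms: C3, N1, C8. C3 is triple-bonded to N1 and carries a para-methoxyphenyl group, with the methoxy group opposite the point of attachment. N1 has a formal plus charge and carries no group of its own, just its two chain neighbours. C8 is a methylene end with two hydrogens and a formal minus charge.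

The other molecule brings two reacting atoms. C7 is the nitrile carbon and carries a trifluoromethyl group. N6 is the terminal nitrile nitrogen and carries nothing.

Now the connections. The outer atoms of the chain, C3 and C8, take up the new bonds, and N1 in the middle takes up none. Each atom of the nitrile takes one new bond. The new C3-C7 bond joins the two substituted carbons, the one with the aryl group and the one with the trifluoromethyl group. The new C8-N6 bond joins the methylene end to the bare nitrile nitrogen.

The product is a five-membered ring of three carbons and two nitrogens. Walking round it gives C3, N1, C8, N6, C7, and back to C3. The methylene carbon C8 stands between the two nitrogens and keeps its two hydrogens. The ring has two double bonds, each running from a nitrogen to a substituted carbon, and C7-N6 is one of them. The product carries no formal charges. No bond inside the aryl ring, the methoxy group or the trifluoromethyl group changes in this step.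

Counted from the complex of the two partners, the energies are electronic, at B3LYP-D3(BJ)/def2-SVP in the gas phase; how far a bond has come is measured by the share made of its change in Wiberg bond order from end to end of the path. The barrier comes to 1.9 kcal/mol, the reaction energy to -62.3 kcal/mol. The saddle point in numbers: C3-C7 2.26 Å (bond order 0.26) and C8-N6 2.54 Å (bond order 0.16). The 32 steps of its class, computed alike, have a median of 23% for how far the two forming bonds have come at the saddle point, and eight of ten lie between 18% and 24%; here it is 17% on the mean: this step lies at the lower edge of that span, within a point of its end. Up to a reaction energy of -57.0 kcal/mol, their median, these steps make up the more downhill half, with saddle points at a median of 22%; the other half at 24%: in this class the bonds have come less far at the saddle points of the more downhill steps; this step is of the more downhill half. Three classes, computed alike and ordered by their median reaction energies, each with that median and, behind it, the median of how far the bonds have come at its saddle points: this step's class, 32 steps: -57.0 kcal/mol, 23%; a 1,3-dipolar cycloaddition of a sulfine (a thiocarbonyl oxide) to an alkene, 450 steps: -32.0 kcal/mol, 37%; a loss of carbon monoxide from a pyrrole-2,3-dione to an imidoylketene, 182 steps: +37.8 kcal/mol, 74%. Eight of ten or more of the steps of this step's class keep within 5 points of its median; allow for as much on a next step of the class; less far the more downhill that next step is. At the more reliable ωB97M-V/def2-TZVP the median reaction energy for the 1,3-dipolar cycloaddition of a sulfine to an alkene would be about -28 kcal/mol in place of -32.0 kcal/mol. At ωB97M-V/def2-TZVP the median reaction energy for the loss of carbon monoxide from a pyrrole-2,3-dione to an imidoylketene would be about +29 kcal/mol in place of +37.8 kcal/mol.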